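Begin at the reactant end of the path, before any bond has started to change: you have one molecule, `C[C@H]1OC(=O)CC=C1[Si](C)(C)C`, and the whole step as drawn is `C[Si](C)(C)[C:9]1=[CH:4][CH2:1][C:6](=O)[O:3][C@@H:5]1C>>C[Si](C)(C)/[C:9](=[CH:5]/C)[CH:4]=[CH2:1].O=[C:6]=[O:3]`. As drawn, from left to right, this step is a retro-hetero-Diels-Alder loss of carbon dioxide from a 3,6-dihydro-2-pyranone to a diene.

What exactly is that one molecule? Walk round its ring with the labels. Start at C9, which carries the trimethylsilyl group and is doubly bonded to C4. C4 carries one hydrogen. From C4 you step to C1, a methylene carbon, and from C1 to C6, the carbonyl carbon, which holds its carbonyl oxygen outside the ring. C6 is joined to the ring oxygen O3, O3 to C5, and C5 back to C9. That closes a six-membered ring with an ester group built into it. And what sits on C5? A methyl group and one hydrogen, and C5 is a stereocentre as drawn. The two substituents of the ring thus stand on neighbouring atoms: the trimethylsilyl group on C9, the methyl group on C5.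

Which bonds have to go? Two bonds break, C1-C6 and C5-O3, and both are single bonds of the ring. C1-C6 joins the methylene carbon to the carbonyl carbon; C5-O3 joins the methyl-bearing carbon to the ring oxygen. The two flank the C6-O3 bond, so C6 and O3 leave the ring as one unit, taking the carbonyl oxygen with them. O3-C6 rises to a double bond, and that unit is the carbon dioxide, `O=C=O`.

What stays behind? The four ring carbons C1, C4, C9 and C5 remain as an open chain, and no new bond forms between atoms that were apart. Along that chain C1-C4 rises to a double bond, C4-C9 drops to a single bond, and C9-C5 rises to a double bond. The result is the diene `[CH2:1]=[CH:4]/[C:9](=[CH:5]\C)[Si](C)(C)C`. Every hydrogen stays on its carbon: C1 is now a methylene end, and C5, with its methyl group and its hydrogen, is the other end. The trimethylsilyl group stays on C9, an inner carbon of the diene, with C4 and C5 as its neighbours.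

How far have C1-C6 and C5-O3 come at the saddle point, and where does that place this step among its like?

Counted from the minimum at the reactant end of the path, the energies are electronic, at B3LYP-D3(BJ)/def2-SVP in the gas phase; how far a bond has come is measured by the share made of its change in Wiberg bond order from end to end of the path. The barrier comes to 42.5 kcal/mol, the reaction energy to +3.2 kcal/mol. The saddle point in numbers: C1-C6 1.80 Å (bond order 0.58) and C5-O3 2.26 Å (bond order 0.22). There the two breaking bonds have come 58% of their way on the mean; in its class, 409 steps computed alike, the median is 53% and eight of ten lie between 50% and 56%: this step lies over the upper end of that span. Of these steps the half with a reaction energy of -0.4 kcal/mol or under has its saddle points at a median of 53%, the other half at 54%: in this class the two halves do not part clearly; this step is of the half with the higher reaction energies. Three classes, computed alike and ordered by their median reaction energies, each with that median and, behind it, the median of how far the bonds have come at its saddle points: 65 steps of the kind a loss of carbon dioxide from a dioxazolone to an isocyanate (the Lossen type): -46.0 kcal/mol, 45%; 165 steps of the kind a hetero-Diels-Alder reaction of a heterodiene with an alkene: -29.0 kcal/mol, 35%; this step's own class, 409 steps: -0.4 kcal/mol, 53%. Of every 100 steps of this step's class 0 have the bond in C1-C6's place further along at the saddle point, 100 the one in C5-O3's place, and in 0 the two are level or no call can be made; in this step C5-O3 is the further along.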